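In `CCC(=O)C(C)(C)[C:7]#[CH:2].C[S:8][OH:5]>>CCC(=O)C(C)(C)/[CH:7]=[CH:2]/[S@:8](C)=[O:5]`, two bonds have to be made, C7-H5 and C2-S8, and one has to be broken, O5-H5: the hydrogen H5 passes from O5 to C7, and the sulfur S8 attaches to C2. The alkyne partner is an open-chain ketone with eight carbon atoms and a carbon-carbon triple bond at the end of its chain. C2 is the terminal carbon of that triple bond and carries one hydrogen. C7 carries no hydrogen and is joined to a quaternary carbon bearing two methyl groups. That quaternary carbon is also bonded to the carbonyl carbon, which places the carbonyl group one atom away from C7, with an ethyl group on its other side. The second partner is methanesulfenic acid, in which S8 carries a methyl group and a single bond to O5, and O5 carries H5. In the product, a double bond joins C7 and C2 in place of the triple bond, with S8 and the quaternary carbon drawn on opposite sides of it. O5, now without hydrogen, is drawn doubly bonded to S8, and S8 is drawn as a stereogenic centre.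

We have computed 30 reactions of this reaction's class ourselves and counted them into a card (a summary in numbers, counted over reactions of one class); as drawn, each of them is a syn addition of a sulfenic acid to an alkyne over five centres, giving the vinyl sulfoxide; these reactions all pair a terminal alkyne with methanesulfenic acid or another sulfenic acid; of each the card counts the path that forms the new stereogenic double bond in the (E) form; in all they have 6 to 12 non-hydrogen atoms. Measured from the separated molecules, every barrier here is an electronic energy at ωB97M-V/def2-TZVP//B3LYP-D3(BJ)/def2-SVP in the gas phase. The card's median barrier is 14.8 kcal/mol, and eight of ten of its barriers lie between 10.9 kcal/mol and 16.9 kcal/mol. Tried on its own members, each left out in turn, the median of the others misses the calculated barrier by 1.7 kcal/mol on the mean; 60% of these estimates lie within two kcal/mol. For this reaction, left out of the count, the card says 14.7 kcal/mol. The barrier that the calculation finds for this reaction is 15.4 kcal/mol. Held against the range that eight in ten of the card's barriers fill, this barrier lies inside it. By 0.7 kcal/mol the estimate is too low: a miss smaller than the card's mean error, 1.7 kcal/mol. At the saddle point, C7-H5 measures 1.43 Å to 1.56 Å in eight of ten of the card's reactions, 1.46 Å by the card's estimate and 1.44 Å in the calculation; C2-S8 measures 2.31 Å to 2.37 Å in eight of ten of the card's reactions, 2.33 Å by the card's estimate and 2.37 Å in the calculation; O5-H5 measures 1.10 Å to 1.17 Å in eight of ten of the card's reactions, 1.16 Å by the card's estimate and 1.16 Å in the calculation.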